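A: When someone quotes the barrier of this step, which number do they mean?

B: Let us begin with the bonds that have to be made and broken in `CS[C:2](=[S:7])[O:4][CH2:6]/[CH:3]=[CH:8]/c1ccoc1>>CS[C:2]([S:7][C@H:8](c1ccoc1)[CH:3]=[CH2:6])=[O:4]`. S7-C8 forms and O4-C6 breaks. Read the two sides against each other and you see the rest of the change. C2-O4 rises to a double bond and S7-C2 drops to a single bond; C6-C3 rises to a double bond and C3-C8 drops to a single bond. The methylthio group on C2 and the five-membered oxygen ring on C8 appear on both sides unchanged. The reacting atoms S7, C2, O4, C6, C3 and C8 form a ring of six atoms at the transition state, and its shape is a boat. The step drawn here, read from left to right, is a [3,3] rearrangement of an O-allylic thiono compound to the S-allylic thiolo compound, drawn as one step.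

Your question now has a sharper form. How high is the saddle point in bare electronic energy? Where does it stand once vibrations come in? What does the choice of standard state do? Every number below belongs to that saddle point, and each one is correct for its own kind of energy.

To have a starting point, take this convention: what follows is electronic energy at ωB97M-V/def2-TZVP on geometries from B3LYP-D3(BJ)/def2-SVP in the gas phase, with each barrier counted from the reactant at its lowest located minimum, wherever nothing else is named. The step then has a 30.0 kcal/mol barrier in electronic energy above the reactant at its lowest located minimum at ωB97M-V/def2-TZVP//B3LYP-D3(BJ)/def2-SVP in the gas phase.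

Now take the kinds of energy one at a time, beginning from that bare electronic value. Zero-point energy is the next term, and with it the step has a 28.1 kcal/mol barrier in electronic energy with zero-point energy above the reactant at its lowest located minimum at ωB97M-V/def2-TZVP//B3LYP-D3(BJ)/def2-SVP in the gas phase.

The enthalpy of activation is the difference in enthalpy between the transition state and the reactant, which is the electronic energy difference plus the zero-point and thermal corrections and the pressure-volume term. For this kind of energy, the step has a 28.0 kcal/mol barrier in enthalpy above the reactant at its lowest located minimum at ωB97M-V/def2-TZVP//B3LYP-D3(BJ)/def2-SVP in the gas phase.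

Free energy is the next kind, and here the step has a 28.9 kcal/mol barrier in free energy (harmonic, 1 atm) above the reactant at its lowest located minimum at ωB97M-V/def2-TZVP//B3LYP-D3(BJ)/def2-SVP in the gas phase. The treatment of low modes is a further choice, which brings a 28.6 kcal/mol barrier in free energy (low modes after Grimme, 1 atm) above the reactant at its lowest located minimum at ωB97M-V/def2-TZVP//B3LYP-D3(BJ)/def2-SVP in the gas phase. The standard state is the remaining choice, and the step has a 28.9 kcal/mol barrier in free energy (harmonic, 1 M) above the reactant at its lowest located minimum at ωB97M-V/def2-TZVP//B3LYP-D3(BJ)/def2-SVP in the gas phase. With the low modes handled as before, the step has a 28.6 kcal/mol barrier in free energy (low modes after Grimme, 1 M) above the reactant at its lowest located minimum at ωB97M-V/def2-TZVP//B3LYP-D3(BJ)/def2-SVP in the gas phase.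

Where does the step lead? The path ends with a -3.0 kcal/mol reaction energy in electronic energy between the minima at the two ends of the path at B3LYP-D3(BJ)/def2-SVP in the gas phase. The step shows a -5.1 kcal/mol reaction energy in electronic energy between the minima at the two ends of the path at ωB97M-V/def2-TZVP//B3LYP-D3(BJ)/def2-SVP in the gas phase.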